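The bonds to be made and broken are read off the labelled atoms of `C[N-:3][N+:8]#[C:4]C(F)(F)F.N#CC[N:5]=[CH2:9]>>C[N:3]1[N:8]=[C:4](C(F)(F)F)[N:5](CC#N)[CH2:9]1`. As drawn, from left to right, this step is a 1,3-dipolar cycloaddition of a nitrile imine to an imine. C4-N5 and N3-C9 are the two bonds that form, and the drawing marks no bond as breaking. The nitrile imine `C[N-:3][N+:8]#[C:4]C(F)(F)F` is an open chain of three atoms, N3, N8 and C4. N3 carries a methyl group and a formal negative charge, N8 carries a formal positive charge and a triple bond to C4, and C4 carries the trifluoromethyl group. The imine `[CH2:9]=[N:5]CC#N` has a double bond between N5 and C9; C9 is a methylene end, and N5 carries a cyanomethyl group, a methylene joined to a cyano group. The C4-N8 bond is drawn triple in the reactant and double in the product, and N5-C9 drops to a single bond. The product `C[N:3]1[CH2:9][N:5](CC#N)[C:4](C(F)(F)F)=[N:8]1` is a neutral ring of five atoms, closed through N3, N8, C4, N5 and C9. The geometries are those optimised in the gas phase, and a solvent model enters by single-point energies on them; every barrier here is an electronic energy at B3LYP-D3(BJ)/def2-SVP; every barrier is taken from the separated molecules. For this step a barrier of 3.7 kcal/mol in a conductor-like polarizable continuum model of acetonitrile stands beside one of 2.8 kcal/mol in the SMD (solvation model based on density) continuum model of acetonitrile, a shift of -0.9 kcal/mol with the change of model. Looking at all 38 counted steps of this class, eight of ten shifts lie from -1.5 kcal/mol to -0.3 kcal/mol, around a median of -0.9 kcal/mol; this step belongs to those counted and lies within that span. For a further step that belongs to this class, the class's rule gives that step's barrier in the SMD model of acetonitrile as the one in the conductor-like model of acetonitrile less 0.9 kcal/mol; the margin on that is 0.6 kcal/mol, the farthest that the span runs from its median; that margin is on the change of model alone; more than half of the median shift is margin here (0.6 kcal/mol of 0.9 kcal/mol): the direction carries to a further step, the size much less so. Put to this step, the rule gives 3.7 kcal/mol less 0.9 kcal/mol, or 2.8 kcal/mol: to the tenth the barrier computed in the SMD model of acetonitrile; the barrier in the conductor-like model of acetonitrile, left as it is, lies 0.9 kcal/mol from the value computed in the SMD model of acetonitrile.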